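`C[C:8](=O)[N:2](N)[C:7](=O)[OH:6]`

Notes to self on the four-membered ring: at the saddle point the reacting atoms N2, C8, O6 and C7 form a ring of four atoms, and every bond that changes lies in it.

The step as drawn is `C[C:8](=O)[N:2](N)[C:7](=O)[OH:6]>>C[C:8](=O)[OH:6].N[N:2]=[C:7]=O`. In the reactant `C[C:8](=O)[N:2](N)[C:7](=O)[OH:6]`, N2 carries three things: the acetyl carbon C8, the carboxyl carbon C7, and an amino group that takes no part. O6 is the hydroxyl oxygen on C7. Reading the products `C[C:8](=O)[OH:6]` and `N[N:2]=[C:7]=O` against that gives the bookkeeping. C8-O6 forms. N2-C8 breaks. C7-O6 breaks. N2-C7 rises to a double bond. The hydroxyl group travels as a unit, hydrogen included, from C7 over to C8. The acetyl group ends up as the acid, and what remains is the amino-substituted nitrogen joined to a carbon that holds two double bonds.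

The saddle point and the minima on both sides of it were optimised at B3LYP-D3(BJ)/def2-SVP in the gas phase. Every other level is a single point on those geometries.

Questions I want answered. How high is the climb to this four-atom ring? What does each of the other levels give for the same climb? What does each give for the reaction energy? And how much does the barrier move against the level of the geometries?

Convention before any energy: energies are given in electronic energy at B3LYP-D3(BJ)/def2-SVP in the gas phase, unless something else is named, and a barrier is counted from the minimum at the reactant end of the path.

For the climb, the calculation gives a barrier of 59.2 kcal/mol in electronic energy above the minimum at the reactant end of the path at B3LYP-D3(BJ)/def2-SVP in the gas phase. Taking the same functional again, the calculation gives a barrier of 59.3 kcal/mol in electronic energy above the minimum at the reactant end of the path at B3LYP/def2-SVP//B3LYP-D3(BJ)/def2-SVP in the gas phase. The next functional in line gives a barrier of 61.3 kcal/mol in electronic energy above the minimum at the reactant end of the path at M06-2X/def2-TZVP//B3LYP-D3(BJ)/def2-SVP in the gas phase. The third one gives a barrier of 59.2 kcal/mol in electronic energy above the minimum at the reactant end of the path at ωB97M-V/def2-TZVP//B3LYP-D3(BJ)/def2-SVP in the gas phase.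

Now the two ends of the path, same order of levels. The calculation gives a reaction energy of 16.9 kcal/mol in electronic energy between the minima at the two ends of the path at B3LYP-D3(BJ)/def2-SVP in the gas phase. Next comes a reaction energy of 16.1 kcal/mol in electronic energy between the minima at the two ends of the path at B3LYP/def2-SVP//B3LYP-D3(BJ)/def2-SVP in the gas phase. Then the calculation gives a reaction energy of 17.3 kcal/mol in electronic energy between the minima at the two ends of the path at M06-2X/def2-TZVP//B3LYP-D3(BJ)/def2-SVP in the gas phase. The remaining value is a reaction energy of 17.5 kcal/mol in electronic energy between the minima at the two ends of the path at ωB97M-V/def2-TZVP//B3LYP-D3(BJ)/def2-SVP in the gas phase.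

Finally the shifts of the barrier, same order once again. According to the calculation, going from B3LYP-D3(BJ)/def2-SVP to B3LYP/def2-SVP//B3LYP-D3(BJ)/def2-SVP, in electronic energy in the gas phase, moves the barrier, counted from the minimum at the reactant end of the path, by 0.0 kcal/mol, which counts as about the same. For the second comparison, going from B3LYP-D3(BJ)/def2-SVP to M06-2X/def2-TZVP//B3LYP-D3(BJ)/def2-SVP, in electronic energy in the gas phase, raises the barrier, counted from the minimum at the reactant end of the path, by 2.1 kcal/mol. For the third, going from B3LYP-D3(BJ)/def2-SVP to ωB97M-V/def2-TZVP//B3LYP-D3(BJ)/def2-SVP, in electronic energy in the gas phase, moves the barrier, counted from the minimum at the reactant end of the path, by 0.1 kcal/mol, which counts as about the same.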